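What sits on the atoms that must react? In `COC(=O)[c:4]1[n:10][n:5][cH:2][n:11][n:7]1`, C4 carries the ester group and C2 carries a hydrogen, and each of the two stands between two ring nitrogens: C4 between N7 and N10, C2 between N5 and N11. In `Cl[C:9]#[CH:3]`, C9 carries the chlorine and C3 a hydrogen. The step as drawn is `COC(=O)[c:4]1[n:10][n:5][cH:2][n:11][n:7]1.Cl[C:9]#[CH:3]>>COC(=O)[C@:4]12[N:10]=[N:5][C@H:2]([N:11]=[N:7]1)[CH:3]=[C:9]2Cl`. As drawn, from left to right, this step is a Diels-Alder reaction of an azine with an alkyne. Two bonds form, C4-C9 and C2-C3, and the drawing of the product shows N7-N11, N10-N5 and C9-C3 as double bonds.

What could be foreseen from these drawings alone? The forecaster reasoned that electrons should pass from the alkyne into the ester-bearing ring. It reasoned that C3 would be the nucleophilic end of the alkyne. It thought that C2 would be the more accessible ring carbon. The forecaster expected C2-C3 to change before C4-C9. The forecaster judged a charged intermediate implausible and expected one concerted stage. The forecaster thought that the transition state should lie midway along the path. The forecaster reasoned that the ester group should make up for an alkyne partner bearing chlorine. It guessed a figure for the barrier.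

None of that is to be taken on trust, so the calculation comes next. Unless the sentence names something else, read every energy as electronic energy at B3LYP-D3(BJ)/def2-SVP in the gas phase and every barrier as measured from the complex of the two partners. In the same way, by bond order is meant the Wiberg bond order in the IAO basis, by charge the IAO charge.

How long are C4-C9 and C2-C3 near the reactant end? Once 1% of the stretch of the path in which the bonds change lies behind, the electronic energy at B3LYP-D3(BJ)/def2-SVP in the gas phase has come to 9.6 kcal/mol above the complex of the two partners; C4-C9 measures 2.77 Å (bond order 0.04), C2-C3 measures 2.51 Å (0.07).

Where does the transition state lie? The transition state is reached at 37% of the stretch of the path in which the bonds change. The blind forecast that the transition state would be central does not hold: the two forming bonds have made 29% of their change in bond order at the transition state, on average: by that measure (under 40% early, over 60% late) it is early; where it lies on the way, in per cent of the stretch, is another measure.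

How high is that saddle point? The calculation offers a 22.6 kcal/mol barrier above the complex of the two partners, in electronic energy at ωB97M-V/def2-TZVP//B3LYP-D3(BJ)/def2-SVP in the gas phase. The path's own profile carries a 19.5 kcal/mol barrier above the complex of the two partners, in electronic energy at B3LYP-D3(BJ)/def2-SVP in the gas phase. The blind forecast of 19.0 kcal/mol for the barrier in electronic energy above the complex of the two partners at B3LYP-D3(BJ)/def2-SVP in the gas phase came out 0.5 kcal/mol too low, which counts as a hit.

Do C2-C3 and C4-C9 change together, or one behind the other? C2-C3 has made half of its change by 46% of the stretch of the path in which the bonds change, and C4-C9 has made half of its change by 60% of that stretch. The blind forecast that C2-C3 would change before C4-C9 along the path has the numbers leaning in its favour: they put C2-C3 ahead, though not by enough on every measure for a firm call.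

How many stages does the path have? The forecast that the path would run in one stage holds: the path runs in one stage.

And what do C4-C9 and C2-C3 measure further along? Once 75% of the stretch of the path in which the bonds change lies behind, the electronic energy at B3LYP-D3(BJ)/def2-SVP in the gas phase has come to 8.5 kcal/mol below the complex of the two partners; C4-C9 measures 1.95 Å (bond order 0.69), C2-C3 measures 1.64 Å (0.89).

From the point at 75% of that stretch the energy has 31.5 kcal/mol yet to fall to the minimum at the product end of the path. The calculation finds a reaction energy that comes to -40.0 kcal/mol between the minima at the two ends of the path, in electronic energy at B3LYP-D3(BJ)/def2-SVP in the gas phase.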